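`[Rh+2:6]<-1<-2<-3<-4(<-[c]5([c-]4([c]3(C)[c]1(C)[c]25C)C)C)(<-[n:7]1c(cncc1-c1ccc2[nH]c(=O)[nH:2]c2[cH:4]1)[NH:5][C@@H](CO)c1ccccc1)[O:1]C(C)=[O:3]`

On both sides of this step the methylated carbon ring sits on Rh6, N7 of the pyrazine stays on Rh6, and the amine with its hydroxyethyl and phenyl arms stays on the pyrazine. Where does H4 go, you asked? Look at the step first: `[Rh+2:6]<-1<-2<-3<-4(<-[c]5([c-]4([c]3(C)[c]1(C)[c]25C)C)C)(<-[n:7]1c(cncc1-c1ccc2[nH]c(=O)[nH:2]c2[cH:4]1)[NH:5][C@@H](CO)c1ccccc1)[O:1]C(C)=[O:3]>>[Rh+2:6]<-1<-2<-3<-45(<-[n:7]6c(cncc6[NH:5][C@@H](CO)c6ccccc6)-c6[c:4]5c5c([nH]c(=O)[nH:2]5)cc6)(<-[c]5([c]4([c-]3(C)[c]1(C)[c]25C)C)C)<-[O:1]=C([OH:3])C`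

Arrows mark atoms through which ligands lend electrons to the metal, and arrows from neighbouring carbons stand together for one side-on hold. The step is a carbon-hydrogen cleavage at rhodium in which a bound carboxylate takes the hydrogen. As drawn, Rh6-C4 and H4-O3 form, and C4-H4 breaks. Energies and structures rest on the neural network potential OrbMol v2. The whole is a singly charged cation, taken without a counterion. The ligands of Rh6 at the start include pentamethylcyclopentadienyl and acetate, joined by N7 of the pyrazine. The acetate sits on Rh6 through O1, and O3 is its carbonyl oxygen. At the start C4 is within reach of Rh6, a contact that is not drawn. Opening the carboxylate chelate comes before this step and is not in the barrier.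

The forecaster saw the drawing, the kind of step and a note on the starting form, and no number, and it judged the start pre-organised, with a cationic, electron-poor rhodium under an electron-rich ring, N7 holding the metal beside the arene, and O3 having only to swing toward H4. It pictured a concerted proton transfer assisted by the acetate, and it thought the urea nitrogen beside C4 helped twice, enriching the arene through its lone pair while its inductive pull mildly acidified H4. Against that it weighed the biaryl, which had to become nearly planar, the amino group beside N7 pressing its benzylic substituent on the methylated ring, and the weakening of any hydrogen bond from H5 to the acetate, and it settled on a moderate barrier. For the overall energy it reasoned that a strong rhodium-aryl bond replaced a rhodium-oxygen bond and a carbon-hydrogen bond, that the neutral acid stayed on the metal through O1 in the gas phase, and that the step came out almost thermoneutral, a little uphill from strain. At the saddle it pictured Rh6-C4 almost formed, a little beyond a finished bond, and C4-H4 clearly stretched past its normal length.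

Now to the calculation itself. OrbMol v2 imitates ωB97M-V/def2-TZVPD; a small network trained at this level on similar steps corrected the electronic energies. Zero-point energy is not part of the electronic energies, and a hydrogen moves in this step. The measure is gas-phase electronic energy, from the first minimum. The calculation finds an activation barrier of 15.5 kcal/mol. One initial conformer underlies the barrier. For the barrier the guess came to 13.5 kcal/mol, 2.0 kcal/mol too low. The second minimum sits 3.7 kcal/mol above the first. On the end minus the start the forecaster offered 2.0 kcal/mol, which is 1.7 kcal/mol too low.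

Turn now to the atoms themselves. Rh6-C4 moves from 2.49 Å through 2.20 Å at the top to 2.04 Å. The guess for Rh6-C4 in the transition state, 2.23 Å, was 0.03 Å too long. At the outset C4-H4 is 1.08 Å, at the top 1.35 Å. For C4-H4 at the transition state the guess, 1.35 Å, equals what was computed. At the top H4-O3 is 1.30 Å, at the finish 0.99 Å, and the angle C4-H4-O3 measures 168° at the top. Rh6-O1 is 2.08 Å at the outset, 2.13 Å at the top and 2.19 Å at the finish. At the top Rh6-N7 is 2.11 Å; it is 2.14 Å at the outset and 2.11 Å at the finish. The angle O1-Rh6-C4 measures 100° at the top, and the angle N7-Rh6-C4 moves from 76° at the top to 78° at the finish. Two contacts complete the picture: H5 sits on the amine nitrogen, and H2 sits on a urea nitrogen. The contact H5···O1 is 2.1 Å at the outset, 2.1 Å at the top and 2.4 Å at the finish. At the top H2···O3 comes to 3.0 Å; it is 2.0 Å at the outset and 3.8 Å at the finish. Only this one step of the cycle was computed.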